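How far along its path does the saddle point of this loss of hydrogen lie, and does that go with the other steps of its class?

Let us begin at the reactant end of the path, where every bond is still as drawn. The whole change reads `C1CCN([C:9]2=[CH:2][CH2:4]C[CH2:1]2)C1>>C1CCN([C:9]2=[CH:1]C[CH:4]=[CH:2]2)C1.[H][H]`. As drawn, from left to right, this step is a loss of dihydrogen from a five-membered ring (a 1,4-elimination across the ring).

The reactant, `C1=C(N2CCCC2)CCC1`, holds a five-membered carbon ring with one double bond in it, and a pyrrolidine ring is attached to that carbon ring through its nitrogen. Now take the labelled form, `C1CCN([C:9]2=[CH:2][CH2:4]C[CH2:1]2)C1`, and walk round the carbon ring. C9 carries the nitrogen and is doubly bonded to C2. C2 is singly bonded to C4. C4 is joined to an unlabelled methylene carbon, that carbon is joined to C1, and C1 is bonded back to C9.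

Next, look at what the reacting atoms bear. C1 and C4 are both methylene carbons in the reactant. C1 carries H1 and another hydrogen, and C4 carries H4 and another hydrogen. C1 is bonded directly to C9, the carbon that bears the nitrogen. C4 is bonded to C2, the other end of the double bond, and C2 carries one hydrogen. The nitrogen has three bonds, one to C9 and two to carbons of the pyrrolidine ring, and it bears no hydrogen. The unlabelled methylene carbon stands between C1 and C4, and its bonds are the same at both ends of the path.

Now the bonds themselves. H1-C1 breaks, C4-H4 breaks and H1-H4 forms, and this new bond gives dihydrogen, `[H][H]`. The carbon ring changes as well: C1-C9 rises to a double bond, C2-C4 rises to a double bond, and C9-C2 drops to a single bond.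

What remains is `C1CCN([C:9]2=[CH:1]C[CH:4]=[CH:2]2)C1`, a cyclopentadiene ring that keeps the pyrrolidine on C9. Walking round it, C9 is doubly bonded to C1, C1 is singly bonded to the methylene carbon, that carbon is singly bonded to C4, C4 is doubly bonded to C2, and C2 is singly bonded to C9. C1 and C4 now bear one hydrogen each.

H1-H4, H1-C1 and C4-H4 are the three bonds to watch between the two ends of the path.

Energies are electronic, at B3LYP-D3(BJ)/def2-SVP in the gas phase, counted from the minimum at the reactant end of the path; how far a bond has come means the share made of its change in Wiberg bond order between the path's two ends. The step has a barrier of 60.3 kcal/mol and a reaction energy of +31.4 kcal/mol. At the saddle point H1-H4 measures 1.00 Å (bond order 0.48), H1-C1 measures 1.55 Å (bond order 0.41) and C4-H4 measures 1.60 Å (bond order 0.38). On the mean the three forming and breaking bonds have come 55% of their way at the saddle point; the 128 steps of its class computed alike show a median of 47%, eight of ten between 45% and 55%: this step lies at the upper edge of that span, within a point of its end. Halved at the median of their reaction energies, +10.1 kcal/mol, these steps show a median of 45% at the saddle points of the less uphill half and of 48% in the other half: in this class the bonds have come less far at the saddle points of the less uphill steps; this step is of the more uphill half. Taken class by class, 87 classes computed alike: the classes' saddle points lie at a median of 27% in the third with the most downhill median reaction energies (-107.9 kcal/mol to -31.5 kcal/mol), 39% in the middle third, 51% in the third at the uphill end (-9.5 kcal/mol to +39.7 kcal/mol); this step's class, at +10.1 kcal/mol, belongs to the last third; for related steps textbooks know this direction, the more downhill the earlier the saddle point, as the Hammond postulate. A next step of this step's class has 8 points to allow for around the class's median: eight of ten or more of its steps keep within that; less far the less uphill that next step is.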